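`CC(=O)[C:5]#[CH:7].C[S:8][OH:1]`

An acetyl group sits on C5, one end of the carbon-carbon triple bond of `CC(=O)[C:5]#[CH:7]`, and a hydrogen sits on C7, the terminal end. In `C[S:8][OH:1]` a methyl group sits on S8, which is bonded to O1, and O1 carries H1. The hydrogen H1 passes from oxygen to carbon: the O1-H1 bond breaks and the new C5-H1 bond forms. In the same step S8 attaches to the terminal carbon, where the new C7-S8 bond forms, and the C5-C7 triple bond becomes a double bond. The product is `CC(=O)/[CH:5]=[CH:7]/[S@@:8](C)=[O:1]`: C5 now bears the former H1 and C7 bears S8 across a double bond of the (E) form, while O1, free of hydrogen, is doubly bonded to S8, a stereogenic centre as drawn.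

The numbers of 43 reactions of our own computing, each, as drawn, a syn addition of a sulfenic acid to an alkyne over five centres, giving the vinyl sulfoxide, stand together on a card (a summary in numbers, counted over reactions of one class) of this reaction's class; all of them pair a terminal alkyne with methanesulfenic acid or another sulfenic acid; for each the path counted is the one that forms the new stereogenic double bond in the (E) form. From member to member of the card the group on the triple bond and the group on the sulfur of a sulfenic acid change; as drawn they differ in nothing else. Energies are electronic energies at ωB97M-V/def2-TZVP//B3LYP-D3(BJ)/def2-SVP in the gas phase; a barrier counts from the separated molecules. From 9.9 kcal/mol to 17.8 kcal/mol run the middle eight tenths of the card's barriers; the median of all is 14.5 kcal/mol. On its own members, one left out at a time, the card's estimate errs by 2.6 kcal/mol on the mean and stays within two kcal/mol for 42% of them. Without this reaction in the count the card's median, its estimate, is 14.6 kcal/mol. This reaction's calculated barrier is 7.1 kcal/mol. Among the card's barriers this one lies under the lower end of the span that holds eight of ten. The estimate came out 7.5 kcal/mol too high, a miss larger than the card's mean error of 2.6 kcal/mol. At the saddle point, C5-H1: between 1.41 Å and 1.57 Å in eight of ten of the card's reactions, 1.49 Å by the card's estimate, 1.62 Å in the calculation; C7-S8: between 2.28 Å and 2.38 Å in eight of ten of the card's reactions, 2.33 Å by the card's estimate, 2.22 Å in the calculation; O1-H1: between 1.09 Å and 1.19 Å in eight of ten of the card's reactions, 1.14 Å by the card's estimate, 1.07 Å in the calculation.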